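`FC(F)(F)[C:5]#[N+:6][O-:9].CN(c1ccccc1)[C:8]#[N:3]>>CN(c1ccccc1)[c:8]1[o:9][n:6][c:5](C(F)(F)F)[n:3]1`

`C=C[C:5]#[N+:6][O-:9].CN(c1ccccc1)[C:8]#[N:3]>>C=C[c:5]1[n:6][o:9][c:8](N(C)c2ccccc2)[n:3]1`

The two reactions shown share their class: either one, taken from left to right as drawn, is a 1,3-dipolar cycloaddition of a nitrile oxide to a cyano group.

The trifluoromethyl member and the vinyl member differ in one group, the substituent on C5: a trifluoromethyl group in the trifluoromethyl member, a vinyl group in the vinyl member. On the left-hand side of each reaction stand two separate molecules. One is the nitrile oxide, a chain of C5, N6 and O9 with a positive formal charge on N6 and a negative formal charge on O9. The other, common to both members, has a cyano group, C8 and N3, attached to an amino nitrogen that carries a methyl group and a phenyl group. On the right-hand side of each reaction stands one molecule, with a five-membered ring that runs from C5 through N6, O9, C8 and N3 back to C5; it carries no formal charges. The ring holds two bonds that the left-hand side lacks: C5-N3 forms, joining the nitrile oxide carbon to the cyano nitrogen, and O9-C8 forms, joining the nitrile oxide oxygen to the cyano carbon. No bond between the labelled atoms breaks. C5-N6 and N3-C8, each drawn as a triple bond on the left-hand side, are each drawn as a double bond in the ring. The changed group is bonded directly to C5 on both sides, an atom whose bonds change: on the left-hand side it stands on the carbon end of the nitrile oxide, on the right-hand side on a ring carbon.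

For both members the reaction energy is taken between the separate, relaxed molecules of the two sides, right-hand side less left-hand side; a difference of 1.0 kcal/mol or less is too close to call; above that, the lower reaction energy is the more negative or less positive one; reactants and products keep their gas-phase structures, and the solvent model is applied to these in a single-point calculation; only the medium changes; the reaction energies stay electronic and at B3LYP-D3(BJ)/def2-SVP.

The trifluoromethyl member's reaction energy in the gas phase amounts to -64.6 kcal/mol, the vinyl member's to -61.0 kcal/mol; the two differ by 3.6 kcal/mol, with the trifluoromethyl member the lower.

Taken in a conductor-like polarizable continuum model of acetonitrile, the reaction energy is -61.8 kcal/mol in the trifluoromethyl member's case and -56.7 kcal/mol in the vinyl member's; the difference comes to 5.1 kcal/mol, and the lower value belongs to the trifluoromethyl member.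

On paper, the vinyl member's reaction forwards and the trifluoromethyl member's backwards add up to an exchange, whose energy is the vinyl member's reaction energy less the trifluoromethyl member's.

The step from the gas phase to the conductor-like model of acetonitrile changes the reaction energy of the trifluoromethyl member by +2.8 kcal/mol and that of the vinyl member by +4.3 kcal/mol; the difference reads +3.6 kcal/mol in the gas phase and +5.1 kcal/mol in the conductor-like model of acetonitrile and so changes by 1.5 kcal/mol.

In this class, where 60 pairs of 45 reactions are counted, a reaction energy shifts by 3.8 kcal/mol in the median, a difference by 0.8 kcal/mol (sizes only); eight in ten differences change by 1.1 kcal/mol at most; of 39 pairs with a lower member in the gas phase, that member is still the lower in the conductor-like model of acetonitrile in 35, the other one in none, and the call is too close in 4; this pair is one of the pairs counted for the class.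

Given a further pair from this class, the difference in the gas phase serves as the estimate in the conductor-like model of acetonitrile, to within 1.1 kcal/mol eight times out of ten; the lower member stays the lower in 35 of 39 pairs that can be ranked; one reaction energy alone shifts by 3.8 kcal/mol in the median, at least double the 0.8 kcal/mol of a difference; agreement between the two settings is counted; the accuracy of the continuum model is a separate matter.

Carried over unchanged, this pair's difference would be off by 1.5 kcal/mol, outside the 1.1 kcal/mol allowed; in the gas phase as in the conductor-like model of acetonitrile, the lower reaction energy belongs to the trifluoromethyl member.

How often such an estimate holds was counted on some computed cases of the class; for further cases it may hold less often.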